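Let me read what is drawn: `CC(C)(C)OC(=O)[C:1]([S:5][CH2:9][CH:7]=[CH2:3])=[CH2:2]>>CC(C)(C)OC(=O)[C:1](=[S:5])[CH2:2][CH2:3][CH:7]=[CH2:9]`. I start at C1. It carries the ester group, and the ester oxygen carries a tert-butyl group. C1 is double-bonded to C2, a methylene end with only hydrogens. S5 sits on C1. S5 also carries the allyl chain, which runs from C9 through C7 to C3. C9 and C3 are methylene ends as well, and C7 bears one hydrogen. The starting molecule is `C=CCSC(=C)C(=O)OC(C)(C)C`. The product is `C=CCCC(=S)C(=O)OC(C)(C)C`.

Now the bonds. C2-C3 forms. S5-C9 breaks. C1-S5 rises to a double bond. C2-C1 drops to a single bond. C9-C7 rises to a double bond. C7-C3 drops to a single bond. So one double bond moves from C2 to sulfur, and the allyl double bond moves to the other end of the chain. The ester group stays on C1 throughout.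

Where is the fork? It lies in no bond at all. Both paths make and break the same bonds, and both join C2, C1, S5, C9, C7 and C3 in a ring of six atoms at the transition state. They go by two names. On the boat path those six atoms lie roughly as in the boat form of cyclohexane. On the chair path they lie roughly as in its chair form. One set of bonds, two shapes: the shape is all I have to tell them apart.

What should the structures lead to? The forecaster reasoned that the boat would bring C1 and C7 over each other and eclipse their substituents. It expected the ester group on C1 to add to that penalty in the boat. Nothing on C2, C3 or C9 should favour a boat, the forecaster reasoned. The forecaster expected that the chair path would have the lower barrier. The forecaster reasoned that the long bonds at sulfur would loosen the ring and ease the penalty of the boat. The forecaster judged that the sulfur would shrink the gap, and that the chair path would still lie below the boat path.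

I turn to the energies: the level is ωB97M-V/def2-TZVP//B3LYP-D3(BJ)/def2-SVP in the gas phase, the energies are given in electronic energy and a barrier is counted from the reactant at its lowest located minimum, unless something else is named. On the order of the two paths, the blind forecast that the chair path would have the lower barrier holds: the barrier in electronic energy above the reactant at its lowest located minimum at ωB97M-V/def2-TZVP//B3LYP-D3(BJ)/def2-SVP in the gas phase on the boat path, 31.9 kcal/mol, is higher than that on the chair path, 23.8 kcal/mol.

The blind forecast of 3.5 kcal/mol for the gap by which the chair path would lie below the other, both barriers taken in electronic energy above the reactant at its lowest located minimum at ωB97M-V/def2-TZVP//B3LYP-D3(BJ)/def2-SVP in the gas phase, came out 4.6 kcal/mol too small.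

The chair path is favoured over the boat path, of the paths computed. For the pair, the barrier in electronic energy above the reactant at its lowest located minimum at ωB97M-V/def2-TZVP//B3LYP-D3(BJ)/def2-SVP in the gas phase of the chair path lies 8.1 kcal/mol below that of the boat path. There is a second pair of barriers to look at. The barrier in electronic energy above the reactant at its lowest located minimum at B3LYP-D3(BJ)/def2-SVP in the gas phase on the chair path, 18.6 kcal/mol, is lower than that on the boat path, 24.9 kcal/mol. Both paths run between the same two structures. Next, the balance between those two ends: the reaction energy in electronic energy between the reactant and the product, each at its lowest located minimum at ωB97M-V/def2-TZVP//B3LYP-D3(BJ)/def2-SVP in the gas phase on the boat path, -0.3 kcal/mol, and that on the chair path, -0.3 kcal/mol, are about the same.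

Now I walk each path to its saddle point. What does the boat structure look like? The optimised geometry has C2-C3 at 2.17 Å and S5-C9 at 2.41 Å at the boat transition state. And the chair structure? Its geometry has C2-C3 at 2.04 Å and S5-C9 at 2.26 Å at the chair transition state.

Bond orders are my next measure: bond orders are Wiberg bond orders in the IAO basis, at B3LYP-D3(BJ)/def2-SVP. How far have the two bonds come? On the boat path, the two forming and breaking bonds have made 49% of their change in bond order on average at the boat transition state. On the chair path, the two forming and breaking bonds have made 48% of their change in bond order on average at the chair transition state. Side by side, the mean share of their change in bond order that the two forming and breaking bonds have made at the boat transition state, 49%, and that at the chair transition state, 48%, are about the same. Where does each saddle point stand on its path? The transition state is central in both paths. Do the two bonds keep pace with each other? The synchronicity at the chair transition state, 0.97, is larger than that at the boat transition state, 0.83.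

Does the S5-C9 distance at the transition state go along with the barrier here?

In this pair the lower barrier in electronic energy above the reactant at its lowest located minimum at ωB97M-V/def2-TZVP//B3LYP-D3(BJ)/def2-SVP in the gas phase goes with the shorter S5-C9 distance at the transition state.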